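`[H]/N=C(\N)[N:5]([C:1](C)=O)[CH:2]=[CH2:8]`

The ring in which the bonds change has four atoms at the saddle point: C1, N5, C2 and C8 of `[H]/N=C(\N)[N:5]([C:1](C)=O)[CH:2]=[CH2:8]>>[H]/N=C(N)/[N:5]=[CH:2]/[CH2:8][C:1](C)=O`. To a synthetic chemist, this is an acetyl group walking from a nitrogen to a carbon. In the reactant, N5 carries three things: the acetyl carbon C1, the vinyl carbon C2, and the carbon that bears the imine nitrogen and the amino group. The far end of the vinyl group is C8, a bare methylene end with nothing else on it.

Now read across the arrow. C1-N5 breaks and C8-C1 forms. C2-N5 rises to a double bond, and C8-C2 drops to a single bond. No hydrogen changes its place. The product is a ketone, with C8 standing between the carbonyl carbon C1 and the new imine carbon C2.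

The saddle point and the minima on both sides were optimised at B3LYP-D3(BJ)/def2-SVP, and every other level here is a single point on those structures. How high is the barrier to this shift? What do the single points give for it? And what separates the two ends of the path?

Barriers are counted from the minimum at the reactant end of the path; unless something else is named they are given in electronic energy, in the gas phase, at B3LYP-D3(BJ)/def2-SVP. The step has a barrier in electronic energy above the minimum at the reactant end of the path at B3LYP-D3(BJ)/def2-SVP in the gas phase that comes to 48.2 kcal/mol. The first single point brings a barrier in electronic energy above the minimum at the reactant end of the path at M06-2X/def2-TZVP//B3LYP-D3(BJ)/def2-SVP in the gas phase that comes to 49.0 kcal/mol. The second brings a barrier in electronic energy above the minimum at the reactant end of the path at ωB97M-V/def2-TZVP//B3LYP-D3(BJ)/def2-SVP in the gas phase that comes to 47.7 kcal/mol.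

Now the two ends of the path, acetyl on nitrogen and acetyl on carbon. The calculation gives a 7.5 kcal/mol reaction energy in electronic energy between the minima at the two ends of the path at B3LYP-D3(BJ)/def2-SVP in the gas phase. The first single point brings a 6.0 kcal/mol reaction energy in electronic energy between the minima at the two ends of the path at M06-2X/def2-TZVP//B3LYP-D3(BJ)/def2-SVP in the gas phase. The second brings a 4.4 kcal/mol reaction energy in electronic energy between the minima at the two ends of the path at ωB97M-V/def2-TZVP//B3LYP-D3(BJ)/def2-SVP in the gas phase.

That leaves the shifts in the barrier, taken in the same order. In electronic energy in the gas phase, the change from B3LYP-D3(BJ)/def2-SVP to M06-2X/def2-TZVP//B3LYP-D3(BJ)/def2-SVP moves the barrier, counted from the minimum at the reactant end of the path, by 0.8 kcal/mol, which counts as about the same. And for the second single point, in electronic energy in the gas phase, the change from B3LYP-D3(BJ)/def2-SVP to ωB97M-V/def2-TZVP//B3LYP-D3(BJ)/def2-SVP moves the barrier, counted from the minimum at the reactant end of the path, by 0.5 kcal/mol, which counts as about the same.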